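In `CO/[C:7](=[N:6]\C)[N-:2][N+:1]#[C:3]c1ccc(Br)cc1>>CO[c:7]1[n:6](C)[c:3](-c2ccc(Br)cc2)[n:1][n:2]1` one bond has to be made, C3-N6, and none has to be broken outright. The step drawn here, read from left to right, is a ring closure of an N-imidoyl nitrile imine to a 4H-1,2,4-triazole. The reactant `C/[N:6]=[C:7](/[N-:2][N+:1]#[C:3]c1ccc(Br)cc1)OC` is an open chain of five atoms, running N6, C7, N2, N1, C3, with formal charges at its centre: N2 carries the negative charge and N1 the positive one. N1 is joined to N2 by a single bond and to C3 by a triple bond. C3 stands at one end of the chain, and its other substituent is a phenyl ring with bromine para to the point of attachment. At the opposite end stands N6, an imine nitrogen that bears a methyl group and is double-bonded to C7. C7 carries a methoxy group and is linked to N2 by a single bond. The new bond C3-N6 joins the two ends of this chain. In a Kekulé drawing of the product, C7-N6 drops to a single bond, N2-C7 rises to a double bond, and C3-N1 drops to a double bond. The product `CO[c:7]1[n:2][n:1][c:3](-c2ccc(Br)cc2)[n:6]1C` is a neutral five-membered ring in which N6 now bears its methyl group and two ring carbons, C3 now bears the bromophenyl group between two ring nitrogens, and N1 and N2 have lost their formal charges. Both barriers start from the reactant at its lowest located minimum; B3LYP-D3(BJ)/def2-SVP is the level of geometries, harmonic frequencies and energies alike; the gas is ideal, 1 atm, 298.15 K; in this class one molecule passes through the saddle point. To the electronic barrier are added the changes in zero-point energy and thermal enthalpy and the entropy term, which is minus the temperature times the change in entropy. This step's barrier is 5.6 kcal/mol in electronic energy and 6.0 kcal/mol in free energy: a correction of +0.4 kcal/mol. Taken alone the entropy term amounts to +1.3 kcal/mol; with one molecule, translation is kept and rotation nearly so, and what changes is vibration. 65 of this class's steps give a median correction of +0.6 kcal/mol; their middle four fifths span 0.0 kcal/mol to +1.2 kcal/mol; the step told here lies inside that range. With 0.6 kcal/mol added, the electronic barrier met the barrier in free energy within 0.6 kcal/mol in at least four of five counted steps; the same serves for a further step of the class. For this step the sum is 6.2 kcal/mol, the computed barrier 6.0 kcal/mol: a gap of 0.2 kcal/mol, inside the margin.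

How often such an estimate holds was counted on some computed cases of the class; for further cases it may hold less often.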